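Two small molecules meet here, and the groups on their reacting atoms can be read off the drawing. One partner is `Br[C:6]#[N+:4][O-:5]`: bromine sits on C6, C6 is joined by a triple bond to N4, and N4 carries O5, with a formal positive charge on N4 and a formal negative charge on O5. The other partner is `CS[C:9]1=[CH:8]C(=O)C=CC1=O`: C9 and C8 are the two carbons of a double bond in a six-membered ring that also holds two carbonyl groups and another double bond. C9 bears a methylthio group through sulfur, C8 bears a hydrogen, and each of the two has a carbonyl carbon as its other ring neighbour. The step as drawn is `Br[C:6]#[N+:4][O-:5].CS[C:9]1=[CH:8]C(=O)C=CC1=O>>CS[C@:9]12C(=O)C=CC(=O)[C@H:8]1[O:5][N:4]=[C:6]2Br`.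

The step drawn here, read from left to right, is a 1,3-dipolar cycloaddition of a nitrile oxide to an alkene.

Two bonds form, C6-C9 and O5-C8, so the carbon with sulfur ends up bonded to the carbon with bromine, and the carbon with hydrogen ends up bonded to oxygen. C9-C8 drops to a single bond and is shared by the six-membered ring and the new ring of C6, N4, O5, C8 and C9. C6-N4 is drawn triple on the left and double on the right. Bromine, sulfur, both carbonyl groups and the other ring double bond stay where they are drawn.

For the energies along the path, what follows is electronic energy at B3LYP-D3(BJ)/def2-SVP in the gas phase, with each barrier counted from the complex of the two partners, wherever nothing else is named. For the bonds, the bond orders are of Wiberg's kind, in the IAO basis. The path runs in one stage.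

Where on the path does the transition state lie? The transition state lies at 36% of the stretch of the path in which the bonds change. How far have the bond changes come at that point? Judged by how far the bond changes have come at the transition state, 29% on average (under 40% early, over 60% late), the transition state is early; the per cent of the stretch says where it lies on the way, which is another measure. How high is the barrier? The calculation gives a barrier that comes to 15.9 kcal/mol above the complex of the two partners, in electronic energy at B3LYP-D3(BJ)/def2-SVP in the gas phase. Beside it stands a barrier that comes to 18.0 kcal/mol above the complex of the two partners, in electronic energy at ωB97M-V/def2-TZVP//B3LYP-D3(BJ)/def2-SVP in the gas phase.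

The atoms to look at next are C6 and C9, then O5 and C8. At 51% of the stretch of the path in which the bonds change, the electronic energy at B3LYP-D3(BJ)/def2-SVP in the gas phase is 13.3 kcal/mol above the complex of the two partners, with C6-C9 at 2.02 Å (bond order 0.49), O5-C8 at 2.07 Å (0.42). Then C6 and C9, O5 and C8 come up once more. At 99% of that stretch the energy is -19.6 kcal/mol, with C6-C9 at 1.57 Å (bond order 0.92), O5-C8 at 1.57 Å (0.85).

The path goes on beyond the point at 99% of that stretch: the energy there is still 5.8 kcal/mol above the minimum at the product end of the path. The step comes out with a reaction energy that comes to -25.4 kcal/mol between the minima at the two ends of the path, in electronic energy at B3LYP-D3(BJ)/def2-SVP in the gas phase. With the geometries unchanged, a better level, ωB97M-V/def2-TZVP, gives this step a reaction energy of -36.4 kcal/mol.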